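A: Start with the groups on the reacting atoms in `[H]/N=N/[C:7](=O)[CH2:2][CH2:3][CH:8]=C>>[CH2:2]=[CH2:3].[H]/N=N/[C:7](=O)[CH:8]=C`. C7 is a carbonyl carbon that carries the diazenyl group, C2 and C3 are the two methylene carbons of the chain, and C8 is a vinylic carbon joined to a terminal methylene.

B: And which bonds must change?

A: C2-C7 breaks, C3-C8 breaks and C7-C8 forms, while C2-C3 rises to a double bond. C2 and C3 leave as ethylene. The reacting atoms form a ring of four atoms at the transition state.

B: What would one expect from the structures alone?

A: The forecaster reasoned that the strong sigma bonds lost would be poorly repaid by the bonds made in return. It argued that the cyclic array would hold an electron count that thermal concerted paths handle poorly. It concluded that the barrier should stand well above that of an ordinary pericyclic fragmentation.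

B: Which bond should yield first?

A: The forecaster mistook the vinylic C3-C8 for an allylic bond, and so wrongly reasoned that stretching it would gain delocalisation into the adjacent double bond. Stretching C2-C7 would put radical character on the acyl carbon, which on that mistaken premise should be less favourable, though an acyl radical is in fact more stable than a vinyl one. On the forecaster's reasoning, C3-C8 should therefore lengthen ahead of C2-C7. The forecaster assumed that the new bond and the product conjugation would develop only once both old bonds were largely gone. The transition state should then lie late, toward the products. The path should run in a single stage, with the bond changes staggered but continuous.

B: Then to the calculation. On what footing?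

A: The level is B3LYP-D3(BJ)/def2-SVP in the gas phase and the energies are given in electronic energy, unless something else is named; a barrier is counted from the minimum at the reactant end of the path. Bond orders are Wiberg bond orders in the IAO basis.

B: Where does the transition state lie?

A: The transition state lies at 49% of the stretch of the path in which the bonds change. Look at C3-C8 and C7-C8 at that point: at 49% of the stretch of the path in which the bonds change the electronic energy at B3LYP-D3(BJ)/def2-SVP in the gas phase is 85.9 kcal/mol above the minimum at the reactant end of the path, with C7-C8 at 1.67 Å (bond order 0.73), C2-C7 at 1.68 Å (0.71), C3-C8 at 2.08 Å (0.35).

B: How high is that climb?

A: The calculation gives a barrier of 92.1 kcal/mol in electronic energy above the minimum at the reactant end of the path at ωB97M-V/def2-TZVP//B3LYP-D3(BJ)/def2-SVP in the gas phase. On the path itself the climb comes out as a barrier of 85.9 kcal/mol in electronic energy above the minimum at the reactant end of the path at B3LYP-D3(BJ)/def2-SVP in the gas phase. The blind forecast of 72.0 kcal/mol for the barrier in electronic energy above the minimum at the reactant end of the path at B3LYP-D3(BJ)/def2-SVP in the gas phase was 13.9 kcal/mol too low.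

B: And its position?

A: The blind forecast that the transition state would be late does not hold: judged by how far the bond changes have come at the transition state, 54% on average (under 40% early, over 60% late), the transition state is central; the per cent of the stretch says where it lies on the way, which is another measure.

B: Do the bonds change together or one after the other?

A: C3-C8 is half changed at 42% of the stretch of the path in which the bonds change, and C2-C7 is half changed at 60% of that stretch. The blind forecast that C3-C8 would change before C2-C7 along the path holds: along the path C3-C8 changes before C2-C7. As for the new bond, along the path C2-C7 lags behind C7-C8. The forecaster's guess that the new bond would develop only once both old bonds were largely gone does not hold.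

B: How many stages does the path have?

A: The blind forecast that the path would run in one stage holds: the path has a single stage.

B: Further along, where do C2-C7 and C3-C8 stand?

A: At 75% of the stretch of the path in which the bonds change the electronic energy at B3LYP-D3(BJ)/def2-SVP in the gas phase is 64.3 kcal/mol above the minimum at the reactant end of the path, with C7-C8 at 1.52 Å (bond order 0.93), C2-C7 at 1.99 Å (0.26), C3-C8 at 2.33 Å (0.07). At 75% of that stretch the path is not yet at its end: the energy there lies 41.0 kcal/mol above the minimum at the product end of the path. The step carries a 23.3 kcal/mol reaction energy in electronic energy between the minima at the two ends of the path at B3LYP-D3(BJ)/def2-SVP in the gas phase.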